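At the reactant end of the path, before any bond has started to change, the molecule is `C=COCC#CC(F)(F)C(F)(F)F`. As drawn, with labels on the reacting atoms, the step is `FC(F)(F)C(F)(F)[C:6]#[C:7][CH2:3][O:9][CH:2]=[CH2:1]>>FC(F)(F)C(F)(F)[C:6]([CH2:1][CH:2]=[O:9])=[C:7]=[CH2:3]`. The step drawn here, read from left to right, is a propargyl Claisen-type [3,3]-sigmatropic rearrangement to an allene.

What does the reactant hold? It has a vinyl ether on one side and an alkyne on the other. C1 is the methylene end of the carbon-carbon double bond to C2. O9 joins C2 to the methylene carbon C3. C3 is bonded to C7, and C7 is triply bonded to C6.

What does each reacting atom carry? C1 and C3 each bear two hydrogens, and C2 bears one. O9 and C7 bear nothing beyond their neighbours in the chain. C6 is the one reacting atom with a substituent, a pentafluoroethyl group. The carbon of that group bonded to C6 bears two fluorines and is joined to a trifluoromethyl group.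

Which bonds are made and lost? C1-C6 forms, joining the methylene end of the vinyl group to the alkyne carbon that bears the pentafluoroethyl group. O9-C3 breaks, and this carbon-oxygen bond is the one link lost in the step.

What happens to the bonds that stay? There are four of them, and each changes its order in the same step. C2-O9 rises to a double bond, and C1-C2 drops to a single bond. C3-C7 rises to a double bond, and C7-C6 drops from a triple to a double bond.

How many atoms take part? Six do: C1, C2, O9, C3, C7 and C6. At the saddle point, these reacting atoms form a ring.

What stands at the product end? The molecule there is `[CH2:3]=[C:7]=[C:6]([CH2:1][CH:2]=[O:9])C(F)(F)C(F)(F)F`. C6 now has three neighbours: the pentafluoroethyl group, C1 and C7. C1 is a methylene carbon linking C6 to C2, and C2 is an aldehyde carbon doubly bonded to O9. C7 stands between C6 and C3, double-bonded to each, and C3 is the methylene end of the allene.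

Counted from the minimum at the reactant end of the path, the energies are electronic, at B3LYP-D3(BJ)/def2-SVP in the gas phase; how far a bond has come is measured by the share made of its change in Wiberg bond order from end to end of the path. The barrier comes to 24.1 kcal/mol, the reaction energy to -26.3 kcal/mol. The saddle point in numbers: C1-C6 2.00 Å (bond order 0.43) and O9-C3 1.53 Å (bond order 0.79). 31%: so far, on the mean, the two forming and breaking bonds have come at the saddle point; over 120 steps of the class, computed alike, the median is 38%, and the middle eight tenths run from 32% to 41%: this step lies at the lower edge of that span. These steps split at their median reaction energy, -24.9 kcal/mol: the more downhill half has its saddle points at a median of 37%, the other half at 40%: in this class the bonds have come less far at the saddle points of the more downhill steps; this step is of the more downhill half. Beside two other classes computed alike, from the most downhill on, each with its median reaction energy and the median of how far the bonds have come at its saddle points: 145 steps of the kind a 1,3-dipolar cycloaddition of an azide to an alkyne: -66.6 kcal/mol, 22%; this step's own class, 120 steps: -24.9 kcal/mol, 38%; 333 steps of the kind a cheletropic loss of carbon monoxide from a cyclic ketone to a diene: +28.4 kcal/mol, 58%.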